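Bonds to make and break in `C1C[C:3](=[O+:7][O-:2])C1.COc1cccc([SH:8])c1>>COc1cccc([S:8][C:3]2([O:7][OH:2])CCC2)c1`: C3-S8 forms, O2-H8 forms, S8-H8 breaks. As drawn, from left to right, this step is an addition of the S-H bond of a single thiol molecule across a carbonyl oxide, computed in the gas phase. Here partner A is `[O-:2][O+:7]=[C:3]1CCC1`, which bears O2, C3 and O7, and partner B is `COc1cccc([SH:8])c1`, which bears H8 and S8.

Now the surroundings of the reacting atoms. C3 is a carbon of a four-membered ring and carries a double bond to O7. O7 bears the formal plus charge and O2, at the end of the chain, the formal minus. In partner B, S8 sits on a benzene ring with a methoxy group meta to it, and H8 is the hydrogen on S8. C3-O7 drops to a single bond in the product, where C3 holds both S8 and O7, and O2 holds the former H8.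

Open points for later me: which pairing of frontier orbitals has the narrower gap? Is there an intermediate along the way? How far has each bond come at the saddle point? How high is that point, and where does the step end?

Orbitals: the gap from the HOMO of partner A to the LUMO of partner B at B3LYP-D3(BJ)/def2-SVP, 5.7 eV, is larger than the gap from the HOMO of partner B to the LUMO of partner A at B3LYP-D3(BJ)/def2-SVP, 3.9 eV. On the intermediate, the path runs in one stage.

Then the saddle point itself, which has 2.78 Å for C3-S8 and 1.49 Å for O2-H8 and 1.47 Å for S8-H8 at the transition state. For comparison, the start of the path has S8-H8 measuring 1.38 Å at the reactant end of the path. The finished bonds give C3-S8 measuring 1.86 Å at the product end of the path and O2-H8 measuring 0.98 Å.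

How far along is each bond? A note on terms: the bond orders are of Wiberg's kind, in the IAO basis and the charges are IAO charges, at B3LYP-D3(BJ)/def2-SVP. C3-S8, O2-H8 and S8-H8 are about equally far along at the transition state, and the three forming and breaking bonds have made 20% of their change in bond order on average at the transition state. For the transfer of H8, along the path O2-H8 and S8-H8 change together. Where does this place the saddle point on the path? The transition state is early. And the C3-O7 bond? The optimised structure has C3-O7 with a bond order of 1.42 at the transition state.

On to the energies. For these notes, what follows is electronic energy at ωB97M-V/def2-TZVP on geometries from B3LYP-D3(BJ)/def2-SVP in the gas phase, with each barrier counted from the separated molecules, wherever nothing else is named. The calculation gives a -9.0 kcal/mol barrier above the separated molecules, in electronic energy at ωB97M-V/def2-TZVP//B3LYP-D3(BJ)/def2-SVP in the gas phase. Beside it stands a 3.6 kcal/mol barrier above the complex of the two partners, in electronic energy at ωB97M-V/def2-TZVP//B3LYP-D3(BJ)/def2-SVP in the gas phase. Counted from the separated molecules this barrier is negative: the two first bind to a complex 12.6 kcal/mol below them, and the saddle point still lies below where they started.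

Where does the step end? Computed, it closes with a reaction energy that comes to -51.3 kcal/mol between the separate, relaxed molecules of the two sides, in electronic energy at ωB97M-V/def2-TZVP//B3LYP-D3(BJ)/def2-SVP in the gas phase.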